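`[CH:5]#[N+:8][S-:9].CO[C:2]1=[CH:3]CCCC1=O>>CO[C@:2]12C(=O)CCC[C@H:3]1[S:9][N:8]=[CH:5]2`

`[CH:5]#[N+:8][S-:9].C[C:2]1=[CH:3]CCCC1=O>>C[C@@:2]12C(=O)CCC[C@@H:3]1[S:9][N:8]=[CH:5]2`

The two reactions shown share their class: either one, taken from left to right as drawn, is a 1,3-dipolar cycloaddition of a nitrile sulfide to an alkene.

The single change between the two reactions is the group on C2: a methoxy group in the methoxy member, a methyl group in the methyl member. On the left-hand side of each reaction stand two molecules. One is the same in both members: the nitrile sulfide, a chain of C5, N8 and S9 with a triple bond C5-N8, a formal positive charge on N8 and a formal negative charge on S9. The other is a cyclohexenone whose ring double bond joins C2 and C3. On the right-hand side stands one bicyclic molecule. Two new bonds are present there, C5-C2 and S9-C3, and they close a five-membered ring of C2, C5, N8, S9 and C3, fused to the six-membered ring along C2-C3. The double bond between C2 and C3 is gone: C2-C3 drops to a single bond. One of the three bonds between C5 and N8 is gone as well, leaving a double bond, and the formal charges have disappeared. The changed group sits directly on C2, an atom whose bonds change, on both sides of the reaction. On the left-hand side C2 is a ring alkene carbon; on the right-hand side it is bonded to C3, C5, the ketone carbon and the changed group.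

Reaction energies are ranked with their signs, the more negative being the lower, and not ranked at 1.0 kcal/mol or less apart; reactants and products keep the structures optimised at B3LYP-D3(BJ)/def2-SVP, at whichever level their energy is computed; both reaction energies are defined alike: the difference between the separate, relaxed molecules of the two sides, with the left-hand side subtracted; neither the kind of energy nor the medium changes: each number is an electronic reaction energy in the gas phase. At B3LYP/def2-SVP the reaction energy of the methoxy member is -27.1 kcal/mol and that of the methyl member -30.3 kcal/mol: the methyl member is lower in reaction energy by 3.2 kcal/mol. The methoxy member's reaction energy at B3LYP-D3(BJ)/def2-SVP amounts to -36.5 kcal/mol, the methyl member's to -39.5 kcal/mol; the difference comes to 3.0 kcal/mol, and the lower value belongs to the methyl member. Subtracting the methoxy member's reaction energy from the methyl member's gives the energy of a formal exchange: the methyl member's reaction forwards, the methoxy member's backwards. Putting B3LYP-D3(BJ)/def2-SVP in place of B3LYP/def2-SVP shifts the methoxy member's reaction energy by -9.4 kcal/mol and the methyl member's by -9.2 kcal/mol; with its sign, the difference is -3.2 kcal/mol before and -3.0 kcal/mol after the change, 0.2 kcal/mol apart. Within the class (1,143 counted pairs from 638 reactions), a pair's difference changes by a median of 0.8 kcal/mol, against 10.1 kcal/mol for a reaction energy alone, both as sizes; in eight pairs out of ten the change is 1.9 kcal/mol or less; of 887 pairs with a lower member at B3LYP/def2-SVP, that member is still the lower at B3LYP-D3(BJ)/def2-SVP in 799, the other one in 6, and the call is too close in 82; this pair was itself counted for the class. Given a further pair from this class, the difference at B3LYP-D3(BJ)/def2-SVP can be put equal to the one at B3LYP/def2-SVP, a rule that is off by 1.9 kcal/mol or less eight times out of ten; the ranking is kept in 799 of 887 ranked pairs; one reaction energy alone shifts by 10.1 kcal/mol in the median, at least double the 0.8 kcal/mol of a difference; the counts compare one setting with the other and give no verdict on either level. For this pair the rule is off by 0.2 kcal/mol, a miss within the 1.9 kcal/mol that covers eight pairs in ten; and the methyl member keeps the lower reaction energy from B3LYP/def2-SVP to B3LYP-D3(BJ)/def2-SVP.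

How often such an estimate holds was counted on some computed cases of the class; for further cases it may hold less often.

B3LYP-D3(BJ)/def2-SVP puts the reaction energies too high: on the same geometries ωB97M-V/def2-TZVP gives -44.3 kcal/mol for the methoxy member and -47.4 kcal/mol for the methyl member.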